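`COC(=O)C[N+:1](=[CH2:7])[O-:3].C[C:6]([N+](=O)[O-])=[CH2:5]>>COC(=O)C[N:1]1[CH2:7][CH2:5][C@:6](C)([N+](=O)[O-])[O:3]1`

`CC[N+:1](=[CH2:7])[O-:3].C[C:6]([N+](=O)[O-])=[CH2:5]>>CC[N:1]1[CH2:7][CH2:5][C@:6](C)([N+](=O)[O-])[O:3]1`

The two reactions shown share their class: either one, taken from left to right as drawn, is a 1,3-dipolar cycloaddition of a nitrone to an alkene.

One change separates the two drawings: the group on N1. The (methoxycarbonyl)methyl member carries a methylene joined to an ester group there; the ethyl member carries a methylene joined to a methyl group. Left-hand side of each reaction: two molecules. One is the nitrone, with N1 double-bonded to C7 and singly bonded to O3, a formal plus on N1 and a formal minus on O3. The other is the alkene, with C5 double-bonded to C6; C5 is a methylene end, and C6 holds a methyl group and a nitro group. Right-hand side: one molecule, with a five-membered ring running N1, C7, C5, C6, O3 and back to N1. The bond changes are the same in both members. C7-C5 forms, joining the nitrone's methylene carbon to the alkene's methylene end. O3-C6 forms and closes the ring. C7-N1 drops to a single bond, C5-C6 drops to a single bond, and the formal charges on N1 and O3 are gone. The changed group stands on N1 on both sides, the nitrone nitrogen at left and the ring nitrogen at right. That puts it directly on an atom whose bond changes: N1, one end of C7-N1.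

Both reaction energies are defined alike: the difference between the separate, relaxed molecules of the two sides, with the left-hand side subtracted; what is compared throughout is the electronic reaction energy at B3LYP-D3(BJ)/def2-SVP; a difference of 1.0 kcal/mol or less is too close to call; above that, the lower reaction energy is the more negative or less positive one; the structures of reactants and products were optimised once, in the gas phase, and both media use them.

Taken in the gas phase, the reaction energy is -40.9 kcal/mol in the (methoxycarbonyl)methyl member's case and -36.0 kcal/mol in the ethyl member's, so that the (methoxycarbonyl)methyl member lies 4.9 kcal/mol lower.

In a conductor-like polarizable continuum model of toluene, -37.5 kcal/mol is computed as the reaction energy of the (methoxycarbonyl)methyl member, -33.8 kcal/mol as that of the ethyl member; the (methoxycarbonyl)methyl member's reaction energy is the lower of the two, by 3.7 kcal/mol.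

Run the ethyl member's reaction forwards and the (methoxycarbonyl)methyl member's backwards, on paper: the energy of that exchange is the ethyl member's reaction energy less the (methoxycarbonyl)methyl member's.

The (methoxycarbonyl)methyl member's reaction energy shifts by +3.4 kcal/mol between the gas phase and the conductor-like model of toluene; the ethyl member's shifts by +2.2 kcal/mol; the difference between the two changes by 1.2 kcal/mol, from +4.9 kcal/mol to +3.7 kcal/mol.

For 286 pairs from 353 reactions of the class, this change of medium shifts a reaction energy by 2.1 kcal/mol and the difference within a pair by 0.4 kcal/mol, median sizes; in eight pairs out of ten the difference changes by at most 0.7 kcal/mol; of 195 pairs with a lower member in the gas phase, that member is still the lower in the conductor-like model of toluene in 176, the other one in none, and the call is too close in 19; that count includes this pair.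

For one more pair from the class, estimate the difference in the conductor-like model of toluene by the one in the gas phase; eight times out of ten the two lie within 0.7 kcal/mol; in 176 of the 195 ranked pairs the lower member stays the same; single reaction energies are shifted at least twice as much, 2.1 kcal/mol against 0.4 kcal/mol in the median; the accuracy of the continuum model is not what these counts test.

This pair: a change of 1.2 kcal/mol in the difference, outside the 0.7 kcal/mol that covers eight pairs in ten; in the gas phase as in the conductor-like model of toluene, the lower reaction energy belongs to the (methoxycarbonyl)methyl member.

How often such an estimate holds was counted on some computed cases of the class; for further cases it may hold less often.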